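A: The forecaster thought at once of a valence isomer on seeing `C[c:9]1[cH:8][nH][c:7](O)[n:2]1` go to `C[C:9]1=[N:2][C:7]2(O)N[CH:8]12`. The drawn structures show a five-membered ring in which C7 bears the hydroxyl group and C9 the methyl group. C7 and C8 are both joined to the nitrogen that carries a hydrogen. C7-C8 forms, and nothing is transferred.

B: What does the product look like as drawn?

A: A three-membered ring of C7, C8 and that nitrogen shares the C7-C8 edge with a four-membered ring of C7, C8, C9 and N2. The double bond of the product lies between C9 and N2.

B: And how did the forecaster get from there to a barrier?

A: The forecaster reasoned that the flat ring would have to give up its cyclic stabilisation and pay for two small fused rings as well. It thought that the hydroxyl group and the methyl group would give no help. The forecaster concluded that the product should lie high above the reactant, so the barrier should be that of forcing such a ring into its bicyclic isomer.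

B: What about the look of the saddle point?

A: The forecaster expected a transition state close to the product. It reasoned that C7 and C8 would have to pyramidalise ahead of any real bonding between them. The forecaster pictured a C7-C8 distance that would be under the separation across the flat ring, yet it expected that distance to stay over that of a finished single bond.

B: Then let us start with the geometry. How does the path run?

A: In the calculation the path runs in one stage, and the saddle point has a single imaginary frequency of 673i cm-1. The reacting atoms C7 and C8 form a ring of three atoms there with the bridging nitrogen.

B: And the new bond?

A: The optimised saddle point has C7-C8 measuring 1.74 Å at the transition state, and the path ends with C7-C8 measuring 1.48 Å at the product end of the path. On that distance, the blind forecast of 1.90 Å for C7-C8 at the transition state is 0.16 Å longer than the calculated value.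

B: How far has the bonding itself come?

A: A word on terms: by bond order is meant the Wiberg bond order in the IAO basis, by charge the IAO charge, at B3LYP-D3(BJ)/def2-SVP. The analysis yields a bond order of 0.50 for C7-C8 at the transition state, and C7-C8 stands at 50% of its change in bond order. Around the ring it finds a bond order of 1.18 for C9-C8, a bond order of 1.51 for C9-N2 and a bond order of 1.00 for C7-N2.

B: Where on the path does that place the saddle point?

A: The blind forecast that the transition state would be late does not hold: this is a central transition state.

B: Do the charges on the two carbons move?

A: C8 carries a charge of -0.16 e on C8 at the reactant end of the path and then a charge of -0.28 e on C8 at the transition state. For C7 the calculation finds a charge of 0.39 e on C7 at the reactant end of the path and a charge of 0.53 e on C7 at the transition state.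

B: Now the energies. Under which convention?

A: Throughout, the level is M06-2X/def2-TZVP//B3LYP-D3(BJ)/def2-SVP in the gas phase and the energies are given in electronic energy, unless something else is named; a barrier is counted from the minimum at the reactant end of the path. The two ends of the path are separated by a reaction energy in electronic energy between the minima at the two ends of the path at M06-2X/def2-TZVP//B3LYP-D3(BJ)/def2-SVP in the gas phase that comes to 78.8 kcal/mol.

B: And the climb?

A: The saddle point stands at a barrier of 92.1 kcal/mol in electronic energy above the minimum at the reactant end of the path at M06-2X/def2-TZVP//B3LYP-D3(BJ)/def2-SVP in the gas phase. As for the height, the blind forecast of 75.0 kcal/mol for the barrier in electronic energy above the minimum at the reactant end of the path at M06-2X/def2-TZVP//B3LYP-D3(BJ)/def2-SVP in the gas phase lies 17.1 kcal/mol under the calculated value.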